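`CN(C)C(=O)[CH:4]=[N+:2]=[N-:9].c1coc(C[C:6]#[CH:1])n1`

C4 of the diazo compound carries one hydrogen and the dimethylamide group, and it is bonded through N2 to the terminal nitrogen N9. In the other molecule the alkyne carbon C1 bears a hydrogen, while C6 bears a methylene group that links it to an oxazole ring. The step is drawn as `CN(C)C(=O)[CH:4]=[N+:2]=[N-:9].c1coc(C[C:6]#[CH:1])n1>>CN(C)C(=O)[C@@H:4]1[N:2]=[N:9][C:6](Cc2ncco2)=[CH:1]1`. The step drawn here, read from left to right, is a 1,3-dipolar cycloaddition of a diazo compound to an alkyne. Two bonds form, C4-C1 and N9-C6, while C4-N2 drops to a single bond and C1-C6 drops from a triple to a double bond. The product holds a ring of five atoms. At the transition state the reacting atoms form a ring of five atoms, and the carbonyl group on C4 is s-trans.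

The forecaster reasoned that the amide carbonyl would conjugate with the diazo unit and would lower the dipole's frontier orbitals. The reaction should then be governed by the dipole's acceptor orbital meeting the alkyne's filled pi orbital. The forecaster reasoned that the methylene-linked oxazole would behave as an unactivated alkyl substituent, and that the alkyne should offer no strong electronic push. The forecaster thought that the amide's stabilisation of the dipole would raise the barrier relative to a bare diazo compound and would cost driving force. The forecaster judged that turning the alkyne's pi bond and the diazo group into two new bonds and a cyclic azo unit would remain strongly downhill, and that the non-aromatic ring would yield a smaller gain than an aromatic product.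

How high is the climb? The setting, unless another is named: electronic energy, ωB97M-V/def2-TZVP//B3LYP-D3(BJ)/def2-SVP, the gas phase, with a barrier measured from the separated molecules. The step has an 18.5 kcal/mol barrier in electronic energy above the separated molecules at ωB97M-V/def2-TZVP//B3LYP-D3(BJ)/def2-SVP in the gas phase. The blind forecast of 17.0 kcal/mol for the barrier in electronic energy above the separated molecules at ωB97M-V/def2-TZVP//B3LYP-D3(BJ)/def2-SVP in the gas phase was 1.5 kcal/mol too low, which counts as a hit.

The count can also start from the complex that the two partners form. The step then has a 22.9 kcal/mol barrier in electronic energy above the complex of the two partners at ωB97M-V/def2-TZVP//B3LYP-D3(BJ)/def2-SVP in the gas phase. The two zeros can also be compared at the level used for the geometries. Counted from the complex of the two partners the barrier in electronic energy at B3LYP-D3(BJ)/def2-SVP in the gas phase is 8.1 kcal/mol higher than counted from the separated molecules. The depth of the complex is no sharp number here: in a double-zeta basis close partners borrow each other's basis functions, and that lowers both the complex and the transition state by a few kcal/mol against the separated molecules.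

The next variable is the level of theory, with the geometries held fixed. On the geometries optimised at B3LYP-D3(BJ)/def2-SVP, the saddle point's and those of the minima on both sides, the barrier in electronic energy above the separated molecules in the gas phase comes to 12.3 kcal/mol at B3LYP-D3(BJ)/def2-SVP, 20.5 kcal/mol at M06-2X/def2-TZVP, 20.8 kcal/mol at ωB97X-D/def2-TZVP and 18.5 kcal/mol at ωB97M-V/def2-TZVP. Two of these levels can be set against the level of the geometries. Set against B3LYP-D3(BJ)/def2-SVP, M06-2X/def2-TZVP//B3LYP-D3(BJ)/def2-SVP raises the barrier, counted from the separated molecules, by 8.2 kcal/mol; both barriers are in electronic energy in the gas phase. Set against B3LYP-D3(BJ)/def2-SVP, ωB97X-D/def2-TZVP//B3LYP-D3(BJ)/def2-SVP raises the barrier, counted from the separated molecules, by 8.5 kcal/mol; both barriers are in electronic energy in the gas phase.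

There remains the place where the step leads. The path ends in a reaction energy of -48.3 kcal/mol in electronic energy between the minima at the two ends of the path at ωB97M-V/def2-TZVP//B3LYP-D3(BJ)/def2-SVP in the gas phase. The step shows a reaction energy of -43.9 kcal/mol in electronic energy between the minima at the two ends of the path at B3LYP-D3(BJ)/def2-SVP in the gas phase. The calculation finds a reaction energy of -52.7 kcal/mol in electronic energy between the separate, relaxed molecules of the two sides at ωB97M-V/def2-TZVP//B3LYP-D3(BJ)/def2-SVP in the gas phase. The blind forecast of -43.0 kcal/mol for the reaction energy in electronic energy between the separate, relaxed molecules of the two sides at ωB97M-V/def2-TZVP//B3LYP-D3(BJ)/def2-SVP in the gas phase was 9.7 kcal/mol too high.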